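The structures as drawn, `COC(=O)[C:4]([C:1](C1OCCO1)=[CH2:9])=[N+:5]=[N-:6]>>COC(=O)[C:4]1=[C:1](C2OCCO2)[CH2:9][N:6]=[N:5]1`, place a methyl ester group on the diazo carbon C4 and a dioxolane ring on its neighbour C1, joined through the ring carbon that stands between the two oxygens, while C9 is the unsubstituted methylene end of the carbon-carbon double bond. The step drawn here, read from left to right, is a 1,5-electrocyclisation of a vinyldiazo compound to a 3H-pyrazole. In the reactant, `[CH2:9]=[C:1]([C:4](=[N+:5]=[N-:6])C(=O)OC)C1OCCO1`, the reacting atoms form an open chain: C9 is doubly bonded to C1, and C4 carries the diazo unit, with a formal positive charge on N5 and a formal negative charge on the terminal N6. The product, `COC(=O)[C:4]1=[C:1](C2OCCO2)[CH2:9][N:6]=[N:5]1`, has a ring made up of C4, C1, C9, N6 and N5, and it carries no formal charges. One bond is new on the product side: C9-N6 forms and joins the two ends of the chain. No connection between atoms is gone in the drawing. C1-C4 rises to a double bond, with the ester group and the dioxolane ring on its two ends, and C9-C1 and C4-N5 each drop to a single bond. C9 is now a ring methylene between C1 and N6. Each reaction energy is taken between the reactant and the product, each at its lowest located minimum; all energies are electronic energies in the gas phase; only the level of the energy changes: the geometries are those of B3LYP-D3(BJ)/def2-SVP. The reaction energy of this step is -2.2 kcal/mol at M06-2X/def2-TZVP, -6.6 kcal/mol at ωB97M-V/def2-TZVP: a shift of -4.4 kcal/mol. Within the class, over 97 counted steps, the same change of level shifts the reaction energy by -3.8 kcal/mol in the median, by -4.5 kcal/mol to -3.5 kcal/mol in eight of ten; this step, one of those counted, lies inside that span. Given a further step of the class, the class's rule gives its reaction energy at ωB97M-V/def2-TZVP as the one at M06-2X/def2-TZVP less 3.8 kcal/mol; the margin is 0.7 kcal/mol, as far as that span reaches from the median; what the margin covers is the shift's spread among the counted steps, not the error of either level. Applied to this step, the rule turns -2.2 kcal/mol into -6.0 kcal/mol (less 3.8 kcal/mol); the calculation at ωB97M-V/def2-TZVP has -6.6 kcal/mol; 0.6 kcal/mol apart, inside the margin.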